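Two bonds have to be made in `FC=[C:1]=[O:4].O=[C:6]=[CH:5]Br>>O=[C:6]1[O:4]/[C:1](=C/F)[C@@H:5]1Br`: C5-C1 and C6-O4 form. Nothing has to break outright. C5-C6 drops to a single bond, and C1-O4 drops to a single bond. As drawn, from left to right, this step is a [2+2] cycloaddition of two ketenes to a 4-alkylidene beta-lactone (the diketene type).

The ketene `FC=[C:1]=[O:4]` takes part through its carbon-oxygen double bond C1-O4, and the ketene `O=[C:6]=[CH:5]Br` takes part through its carbon-carbon double bond C5-C6. Both new bonds join atoms of different partners: C5 goes to C1, and O4 goes to C6. In the reactants, each of C1 and C6 is a central ketene carbon with two double bonds, one to carbon and one to oxygen. In the drawn product `O=[C:6]1[O:4]/[C:1](=C/F)[C@@H:5]1Br`, C1 keeps its double bond to the fluorine-bearing carbon, which now stands outside the ring, and C6 keeps its double bond to the carbonyl oxygen. The drawn product has a four-membered ring of three carbons and one oxygen. Within that ring, O4 links C6 to C1, and C5 links C1 back to C6. C5 carries bromine and hydrogen, and so has four different neighbours.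

Two matters are open. Where on the path does the transition state lie, and how high is it? Do C5-C1 and C6-O4 change together or one after the other?

The level is B3LYP-D3(BJ)/def2-SVP in the gas phase and the energies are given in electronic energy, unless something else is named; a barrier is counted from the complex of the two partners. Charges are IAO charges and bond orders are Wiberg bond orders in the IAO basis.

The atoms to watch along the path are C5 with C1 and C6 with O4, the two pairs that share no bond in the reactants. At 25% of the stretch of the path in which the bonds change the electronic energy at B3LYP-D3(BJ)/def2-SVP in the gas phase is 13.6 kcal/mol above the complex of the two partners, with C5-C1 at 1.90 Å (bond order 0.44), C6-O4 at 2.65 Å (0.07).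

Where is the top of the climb? The transition state comes at 29% of the stretch of the path in which the bonds change. Judged by how far the bond changes have come, the transition state is early. How high is that saddle point? The calculation gives it a barrier in electronic energy above the complex of the two partners at B3LYP-D3(BJ)/def2-SVP in the gas phase that comes to 13.8 kcal/mol. Beside it stands a barrier in electronic energy above the complex of the two partners at ωB97M-V/def2-TZVP//B3LYP-D3(BJ)/def2-SVP in the gas phase that comes to 15.1 kcal/mol.

Next comes the sequence of the two new bonds. Along the path C5-C1 changes before C6-O4. In the calculation, C5-C1 reaches half of its change at 28% of the stretch of the path in which the bonds change, and C6-O4 reaches half of its change at 68% of that stretch.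

The same two atom pairs are the thing to look at on the other side of the saddle point. At 74% of the stretch of the path in which the bonds change the electronic energy at B3LYP-D3(BJ)/def2-SVP in the gas phase is 3.4 kcal/mol below the complex of the two partners, with C5-C1 at 1.53 Å (bond order 0.92), C6-O4 at 1.75 Å (0.60). The point at 74% of that stretch is not the path's end: its energy stands 34.0 kcal/mol above the minimum at the product end of the path. The step as a whole has a -37.4 kcal/mol reaction energy in electronic energy between the minima at the two ends of the path at B3LYP-D3(BJ)/def2-SVP in the gas phase.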